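`[BH3-:1][NH3+:8].FC(F)[C:9](C1CCC1)=[O:5]`

How far along its path does the saddle point of the step below lie, how does that go with the reaction energy, and where does this step stand among its like? The bonds to be made are H8-O5 and H1-C9, and the bonds to be broken are H8-N8 and B1-H1, in the reaction as drawn: `[BH3-:1][NH3+:8].FC(F)[C:9](C1CCC1)=[O:5]>>[BH2:1][NH2:8].FC(F)[C@@H:9](C1CCC1)[OH:5]`. On the left stands `[BH3-:1][NH3+:8]`, with a formal negative charge on B1 and a formal positive charge on N8. B1 carries three hydrogens, H1 among them, and N8 carries three hydrogens, H8 among them. Beside it stands `FC(F)[C:9](C1CCC1)=[O:5]`, a ketone whose carbonyl carbon C9 is double-bonded to O5. Besides O5, C9 bears a difluoromethyl group and a cyclobutyl group. The two fluorines stand on the carbon next to C9, and that carbon also carries one hydrogen. The cyclobutyl group is a ring of four carbons. On the right stand `[BH2:1][NH2:8]`, with two hydrogens on B1, two on N8 and no formal charges, and `FC(F)[C@@H:9](C1CCC1)[OH:5]`, an alcohol. The step drawn here, read from left to right, is a transfer of two hydrogens from an amine borane to a carbonyl group. H1 leaves B1 and ends on C9, and H8 leaves N8 and ends on O5, all in the same step. The atoms that lose a hydrogen, B1 and N8, are neighbours joined by B1-N8. The atoms that take one up, C9 and O5, are neighbours joined by C9-O5. C9-O5 drops to a single bond, and O5 with the former H8 on it is the hydroxyl group of the alcohol. C9 ends with four different groups on it: the former H1, that hydroxyl group, the difluoromethyl group and the cyclobutyl group. The product is drawn as one of its two mirror forms. Energies are electronic, at B3LYP-D3(BJ)/def2-SVP in the gas phase, counted from the complex of the two partners; how far a bond has come means the share made of its change in Wiberg bond order between the path's two ends. This step's barrier is 5.9 kcal/mol and its reaction energy -22.3 kcal/mol. At the saddle point H8-O5 measures 1.42 Å (bond order 0.25), H1-C9 measures 1.41 Å (bond order 0.39), H8-N8 measures 1.12 Å (bond order 0.64) and B1-H1 measures 1.36 Å (bond order 0.53). At the saddle point the four forming and breaking bonds have come 35% of their way on the mean; its class, 166 steps computed alike, has a median of 38%, with eight of ten from 34% to 40%: this step lies at the lower edge of that span, within a point of its end. Up to a reaction energy of -16.4 kcal/mol, their median, these steps make up the more downhill half, with saddle points at a median of 36%; the other half at 39%: in this class the bonds have come less far at the saddle points of the more downhill steps; this step is of the more downhill half. Its class beside two others computed alike, in the order of their median reaction energies; each gives that median and the median of how far the bonds have come at the saddle points: a 1,3-dipolar cycloaddition of an azomethine imine to an alkene, 126 steps: -37.4 kcal/mol, 31%; this step's class, 166 steps: -16.4 kcal/mol, 38%; an azide-tetrazole ring closure, 388 steps: +0.9 kcal/mol, 36%. In this step's class the bonds have come within 4 points of the class's median in eight of ten or more of the steps: so much to allow for on a next step of the class; less far the more downhill that next step is. At the more reliable ωB97M-V/def2-TZVP the median reaction energy for the azide-tetrazole ring closure would be about -5 kcal/mol in place of +0.9 kcal/mol, so over half of the steps counted for it are downhill, not uphill.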